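Start with the groups on and next to the reacting atoms in `C[c:4]1[cH:1][cH:5]c(=O)o[cH:3]1.CC(C)(C)[C:8]#[CH:7]>>CC(C)(C)[C:8]1=[CH:7][C@@H:5]2C(=O)O[C@H:3]1[C:4](C)=[CH:1]2`. As drawn, from left to right, this step is a Diels-Alder reaction of a 2-pyrone with an alkyne. The pyrone is a six-membered ring of five carbons and one oxygen, with a carbonyl group on the carbon beside that oxygen. C3 carries a hydrogen and is bonded to the ring oxygen. C5 carries a hydrogen and is bonded to the carbonyl carbon. The four-carbon stretch C3, C4, C1, C5 therefore ends in two different neighbours, the ring oxygen at one end and the carbonyl carbon at the other. C4 carries a methyl group and stands between C3 and C1, and C1 carries a hydrogen. The alkyne has a hydrogen on C7 and a tert-butyl group on C8, so its two carbons differ as well. Two carbon-carbon bonds form. C5-C7 forms, joining the hydrogen-bearing alkyne carbon to the ring carbon beside the carbonyl group. C3-C8 forms, joining the alkyne carbon with the tert-butyl group to the ring carbon beside the oxygen. Drawn with alternating bonds, the pyrone has double bonds at C4-C3 and C5-C1 and a single bond at C1-C4. C1-C4 rises to a double bond. C5-C1 drops to a single bond. C4-C3 drops to a single bond. C7-C8 drops to a double bond. New in the product is a bridged bicycle: C5 and C3 are bridgeheads, each still bearing its hydrogen, linked by three bridges, namely C7 and C8, C1 and C4, and the ester link of carbonyl carbon and ring oxygen. Electronic energies in the gas phase, barriers from the separated molecules; both levels on geometries from B3LYP-D3(BJ)/def2-SVP. The barrier of this step: 19.7 kcal/mol at B3LYP-D3(BJ)/def2-SVP; 23.7 kcal/mol at ωB97M-V/def2-TZVP; the move, +4.0 kcal/mol. Its class, 77 steps computed alike, has a median of +4.7 kcal/mol for that change, with eight of ten from +4.0 kcal/mol to +8.1 kcal/mol: this step lies at the lower edge of that span. The barrier at B3LYP-D3(BJ)/def2-SVP with the class's median added came within 3.4 kcal/mol of the barrier at ωB97M-V/def2-TZVP in eight of ten or more of these steps: allow for as much on a next step of the class. On this step itself 19.7 kcal/mol with the median added gives 24.4 kcal/mol, 0.7 kcal/mol from the 23.7 kcal/mol at ωB97M-V/def2-TZVP: within that allowance; taken as it is, the barrier at B3LYP-D3(BJ)/def2-SVP misses that at ωB97M-V/def2-TZVP by 4.0 kcal/mol; this step is one of the 77 steps counted.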